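`[n:8]1([CH3:6])c(C)n[cH:7][c:4]1-[c:1]1[c:5](cnc(NC([C@@H]2C[C@H](NC(=O)C)CCC2)=O)[cH:10]1)[Cl:9]`

The thing that moves here is the C4-C1 bond, the single bond joining an imidazole ring to a pyridine ring. Here is the whole molecule, with the atoms around that bond labelled: `[n:8]1([CH3:6])c(C)n[cH:7][c:4]1-[c:1]1[c:5](cnc(NC([C@@H]2C[C@H](NC(=O)C)CCC2)=O)[cH:10]1)[Cl:9]`

A second methyl group sits on the imidazole carbon between the two nitrogens. The cyclohexane ring and its two amide groups hang off the pyridine carbon next to C10. The step is a biaryl-type turn through the plane. Of the four atoms beside the axis, N8 bears a methyl group, C7 bears a hydrogen, C5 bears a chlorine and C10 bears a hydrogen. The geometries and energies rest on OrbMol v2, which is a neural network potential.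

The forecaster pictured two contacts in the flat form, the methyl on N8 pressing on the hydrogen on C10 along one edge and the hydrogen on C7 pressing on the chlorine on C5 along the other. That form seemed the easier of the two available, as it kept the methyl away from the chlorine, though it still loaded both edges at once. The forecaster reasoned that the imidazole ring splays its substituents outward, relieving each contact compared with a true biphenyl, and looked for a moderate barrier rather than a locking one. The methyl could rotate, the angles at C1 and C4 could open, and the chlorine could bend away from C7, and all of this seemed to ease the passage. Flattening also seemed to win back some overlap between the electron-rich imidazole and the electron-poor pyridine, while the polar attraction between the hydrogen on C7 and the chlorine appeared to count for little. For the start, the forecaster pictured the chlorine and the methyl on N8 pushing the rings well out of one plane, with the weak overlap resisting a fully perpendicular shape, and gave the remote amide chain no role.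

Now for the numbers, energies first. The measure is gas-phase electronic energy, from the first minimum, unless said otherwise. The calculation located a saddle point 4.4 kcal/mol above the start in electronic energy. One initial conformer stands behind the barrier. On the barrier in electronic energy the forecaster offered 6.0 kcal/mol, which is 1.6 kcal/mol too high. With thermal terms included, this step carries a barrier of 6.1 kcal/mol in free energy at 298 K, low modes after Grimme. End minus start is 0.1 kcal/mol in electronic energy, too little to call one the lower. The free energy of the step at 298 K comes to 0.2 kcal/mol. One line to keep beside these energies follows. The potential was fitted to ωB97M-V in def2-TZVPD.

Geometry next, walking along the path. The angle between the two ring planes reads 0° in the transition state, against about 40° before the turn and about 40° after the turn. For the twist at the start the forecast stood at 60°, about 20° too wide. At the saddle point N8 faces C10 and C7 faces C5. The torsion N8-C4-C1-C5 is 179° at the saddle. On the edge where N8 faces C10, the closest contact at the transition state is H6···H10 at 1.98 Å. On the edge where C7 faces C5, the closest contact at the saddle point is H7···Cl9 at 2.44 Å. Before the turn the angle N8-C4-C1 is 123°, at the saddle point 126°, after the turn 123°. C4-C1 goes from 1.46 Å through 1.47 Å in the transition state to 1.46 Å. One limit goes at the bottom of these notes. Only this passage was computed, not the one that brings N8 past C5.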